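What bonds change in `CC(=O)[CH:9]=[N+:3]=[N-:7].CS[CH:8]=[CH2:2]>>CS[C@@H:8]1[C@H:9](C(C)=O)[N:3]=[N:7][CH2:2]1`, and how high is the barrier of this step?

Two bonds have to be made, C9-C8 and N7-C2, and no bond has to be broken outright: C9-N3 drops to a single bond, and C8-C2 drops to a single bond. As drawn, from left to right, this step is a 1,3-dipolar cycloaddition of a diazo compound to an alkene.

Now take the partners in turn. The diazo compound carries its diazo group on C9, and that carbon also bears one hydrogen and an acetyl group, whose carbonyl carbon is joined directly to C9. C9 is double-bonded to N3, which bears the formal positive charge, and N3 is double-bonded to the terminal N7, which bears the formal negative charge. The alkene is methyl vinyl sulfide. Its C8 bears one hydrogen and the sulfur of the methylthio group, and its C2 is a methylene end with two hydrogens. The acetyl and methylthio groups stand outside the reacting atoms and stay intact in the drawn product.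

The diazo carbon C9 meets the sulfur-bearing C8, and the terminal nitrogen N7 meets the methylene end C2. At the saddle point the reacting atoms form a ring of five atoms, and the carbonyl of the acetyl group lies s-trans to the reacting C9-N3 double bond.

N3 and N7 are drawn with a double bond on both sides of the arrow, and the formal charges are gone in the product. The product holds a five-membered ring of C8, C9, N3, N7 and C2, closed by the two new bonds; C8 now bears the methylthio group and one hydrogen, C9 the acetyl group and one hydrogen, and C2 two hydrogens.

Both barriers are electronic energies in the gas phase, counted from the separated molecules, on geometries from B3LYP-D3(BJ)/def2-SVP. +5.4 kcal/mol: by so much this step's barrier moves from B3LYP-D3(BJ)/def2-SVP, 14.3 kcal/mol, to ωB97M-V/def2-TZVP, 19.7 kcal/mol. Its class, 633 steps computed alike, has a median of +4.0 kcal/mol for that change, with eight of ten from +3.2 kcal/mol to +5.8 kcal/mol: this step lies inside that span. A next step of this class computed alike: its barrier at B3LYP-D3(BJ)/def2-SVP plus the class's median, give or take 1.8 kcal/mol, is what to expect at ωB97M-V/def2-TZVP: it held in eight of ten or more of these steps. Held against this step: the sum, 18.3 kcal/mol, lies 1.4 kcal/mol from the barrier at ωB97M-V/def2-TZVP, 19.7 kcal/mol: inside the allowance.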